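`CC(C)/[CH:1]=[S+:4]/[O-:7].C[C:2](C)=[CH:6]C(F)F`

Start with the ring of five reacting atoms at the saddle point: C1, S4, O7, C6 and C2. Where do these atoms come from? They come from the two molecules of the reaction as drawn: `CC(C)/[CH:1]=[S+:4]/[O-:7].C[C:2](C)=[CH:6]C(F)F>>CC(C)[C@H:1]1[S:4][O:7][C@H:6](C(F)F)[C:2]1(C)C`. As drawn, from left to right, this step is a 1,3-dipolar cycloaddition of a sulfine (a thiocarbonyl oxide) to an alkene.

Take the sulfine on the left. Three of the ring atoms sit in it, in the chain C1, S4, O7. You see C1 doubly bonded to S4, S4 carrying the formal positive charge, and O7, singly bonded to S4, carrying the formal negative charge. What does C1 bear? It bears one hydrogen and an isopropyl group.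

Now the alkene. It brings the other two ring atoms, C2 and C6, joined by a double bond. C2 bears two methyl groups and no hydrogen. C6 bears one hydrogen and a difluoromethyl group, and the two fluorines stand on the carbon attached to C6, one atom out from the ring.

Which bonds must form? There are two. C1-C2 links the carbon with the isopropyl group to the carbon with the two methyl groups, and O7-C6 links the oxygen of the sulfine to the carbon with the difluoromethyl group. Which bonds break? As drawn, none does. C1-S4 drops to a single bond, and C2-C6 drops to a single bond. S4-O7 is drawn single on both sides of the arrow.

What comes out? You get a saturated ring closed through C1, S4, O7, C6 and C2, with the formal charges gone. C1 is bonded to S4 and C2 and keeps its isopropyl group and its hydrogen. S4 has C1 and O7 as its neighbours, and O7 links S4 to C6. C6 keeps the difluoromethyl group and its hydrogen. C2 keeps both methyl groups and stands between C1 and C6, and both of those neighbours are stereocentres in the product as drawn.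

Which way round do the two molecules meet? C1 pairs with C2 and O7 pairs with C6, through the exo saddle point, with the difluoromethyl group as the reference group on the alkene.

How far a bond has come means the share that it has made of its change in Wiberg bond order between the path's two ends; energies are electronic, at B3LYP-D3(BJ)/def2-SVP, in the gas phase, counted from the complex of the two partners. This step's barrier is 18.2 kcal/mol and its reaction energy -30.7 kcal/mol. At the saddle point C1-C2 measures 2.22 Å (bond order 0.39) and O7-C6 measures 2.10 Å (bond order 0.35). At the saddle point the two forming bonds have come 38% of their way on the mean; its class, 511 steps computed alike, has a median of 37%, with eight of ten from 33% to 39%: this step lies at the upper edge of that span, within a point of its end. Up to a reaction energy of -32.1 kcal/mol, their median, these steps make up the more downhill half, with saddle points at a median of 35%; the other half at 38%: in this class the bonds have come less far at the saddle points of the more downhill steps; this step is of the less downhill half. Three classes computed alike, in the order of their median reaction energies, each with that median and with the median of how far the bonds have come at its saddle points: a 1,3-dipolar cycloaddition of a nitrile oxide to an alkyne, 158 steps: -76.0 kcal/mol, 18%; this step's class, 511 steps: -32.1 kcal/mol, 37%; a loss of dihydrogen from a five-membered ring (a 1,4-elimination across the ring), 189 steps: +10.5 kcal/mol, 47%. On a next step of this step's class allow for 4 points to either side of the class's median: eight of ten or more of its steps lie within that; less far the more downhill that next step is. A basis as small as def2-SVP describes oxidised sulfur poorly. On the same geometries the more reliable ωB97M-V/def2-TZVP gives this step a barrier of 26.9 kcal/mol and a reaction energy of -25.0 kcal/mol. At ωB97M-V/def2-TZVP the median reaction energy for this step's class would be about -28 kcal/mol in place of -32.1 kcal/mol.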